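Read the step as drawn, `CCC/[C:3](=[N:4]\C)[C:7](C)=[N+:1]=[N-:8]>>CCC[c:3]1[n:4](C)[n:8][n:1][c:7]1C`, and start with what sits on the reacting atoms: a propyl group on C3, a methyl group on N4 and a methyl group on C7. The step drawn here, read from left to right, is a ring closure of an alpha-diazoimine to a 1,2,3-triazole.

What do you have on the left? You have an open chain, `CCC/[C:3](=[N:4]\C)[C:7](C)=[N+:1]=[N-:8]`, with no ring anywhere. C3 is joined to N4 by a double bond and to C7 by a single bond. C7 is the carbon of the diazo group: it is double-bonded to N1, which is double-bonded in turn to the end nitrogen N8. N1 carries a formal positive charge and N8 a formal negative one. And on the right? You have `CCC[c:3]1[c:7](C)[n:1][n:8][n:4]1C`, a neutral five-membered ring of C3, N4, N8, N1 and C7, with no formal charges. Which bond is new? N4-N8 forms, and that one bond closes the ring. Which bonds are gone? Between the labelled atoms, none is lost outright. Write the ring with alternating bonds, and C3-C7 rises to a double bond while N4-C3 and C7-N1 each drop to a single bond. N8, a terminal atom on the left, has two ring neighbours on the right, N1 and N4, and N4 has three neighbours: C3, N8 and its methyl carbon.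

Each reaction energy is taken between the reactant and the product, each at its lowest located minimum; the comparison is of electronic energies in the gas phase; both levels are run on one set of geometries, from B3LYP-D3(BJ)/def2-SVP. The reaction energy of this step is -26.1 kcal/mol at B3LYP-D3(BJ)/def2-SVP, -31.3 kcal/mol at ωB97M-V/def2-TZVP; that is a shift of -5.2 kcal/mol. Over 92 counted steps of this class, the shift has a median of -4.5 kcal/mol, eight of ten from -5.7 kcal/mol to -3.9 kcal/mol; this step, one of those counted, lies inside that span. For a further step in this class, take 4.5 kcal/mol off its reaction energy at B3LYP-D3(BJ)/def2-SVP to estimate the one at ωB97M-V/def2-TZVP, give or take 1.2 kcal/mol, that span's farthest reach from its median; the margin is on the shift between the two levels alone, not on how accurate either level is. For this step the rule yields -26.1 kcal/mol less 4.5 kcal/mol, that is -30.6 kcal/mol; the calculation at ωB97M-V/def2-TZVP has -31.3 kcal/mol, 0.7 kcal/mol away, inside the margin.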